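`COC(OC)/[CH:4]=[CH:9]/[CH2:7][O:3][C:1]#[N:5]`

Bonds to make and break: N5-C4 forms, O3-C7 breaks. Nothing else is made or lost outright; the other four bonds in play just change order. C1-O3 rises to a double bond and C7-C9 rises to a double bond, while N5-C1 drops from triple to double and C9-C4 drops to a single bond.

Starting material, with labels: `COC(OC)/[CH:4]=[CH:9]/[CH2:7][O:3][C:1]#[N:5]`. Reading along the chain: one carbon with two methoxy groups and a hydrogen, the dimethoxymethyl group, is attached to C4. C4 and C9 each carry one hydrogen and share the double bond, drawn (E), with the dimethoxymethyl group and C7 on opposite sides of it. C7 is a methylene carbon joined to C9 and to O3. O3 carries the cyano group, where C1 is triply bonded to the terminal nitrogen N5. Note for later: among the six reacting atoms, the dimethoxymethyl group on C4 is the one substituent apart from hydrogens. C9, C7, O3, C1 and N5 carry nothing else. Counting round, C4, C9, C7, O3, C1 and N5 make a ring of six atoms at the transition state, with the cyano nitrogen reaching C4, the other end of the three-carbon unit from O3.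

Product, with labels: `COC(OC)[C@@H:4]([CH:9]=[CH2:7])[N:5]=[C:1]=[O:3]`. Nothing enters or leaves, so reactant and product are isomers. C4 now holds a hydrogen, the dimethoxymethyl group, N5 and C9: four different groups, so it is a stereocentre, drawn as one configuration. The dimethoxymethyl group is still on C4, its two methoxy groups untouched. C9 and C7 are now a vinyl group on C4, with C7 as the methylene end. N5, C1 and O3 are now the isocyanate group, attached to C4 through N5, with O3 at the terminal position.

This reaction's class has a card, which rests on 46 reactions of our own computing; each is, as drawn, a [3,3]-sigmatropic rearrangement of an allylic cyanate or thiocyanate to an isocyanate or isothiocyanate, and has a path that joins its two ends; all of them vary in the (E) group on the end carbon of the allyl part of the cyanate. A barrier counts from the minimum at the reactant end of the path; all energies are electronic, at ωB97M-V/def2-TZVP//B3LYP-D3(BJ)/def2-SVP in the gas phase. From 13.1 kcal/mol to 19.0 kcal/mol run the middle eight tenths of the card's barriers; the median of all is 18.0 kcal/mol. How far such an estimate carries, the members show: left out in turn and given the median of the others, they are missed by 1.6 kcal/mol on the mean; for 76% of them the estimate lies within two kcal/mol. This reaction's own estimate, made without it, is 18.0 kcal/mol. The calculation gives a barrier of 18.8 kcal/mol. Against the card's middle eight tenths this barrier lies inside the span. The estimate is 0.8 kcal/mol too low; this miss is smaller than the card's mean error, 1.6 kcal/mol. At the saddle point, for N5-C4 the card's middle eight tenths run from 2.42 Å to 2.59 Å, the card's estimate is 2.49 Å, the calculated length 2.41 Å; for O3-C7 the card's middle eight tenths run from 2.03 Å to 2.10 Å, the card's estimate is 2.06 Å, the calculated length 2.04 Å. By how far its bonds have changed, this is an early transition state.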